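Question: for the addition of `N#C/C=C/Cl` to `CC1=CCC=C1`, what does "the barrier" amount to, and how does the number depend on the way it is quoted?

Read the structures as drawn. In `C[C:3]1=[CH:7]C[CH:8]=[CH:2]1` the four atoms C7, C3, C2 and C8 carry two double bonds inside a five-membered ring, and the methyl group sits on C3. In `N#C/[CH:9]=[CH:1]/Cl` the cyano group sits on C9 and the chlorine on C1, on opposite sides of the double bond. Two bonds form, C7-C1 and C8-C9. C7-C3 drops to a single bond, C2-C8 drops to a single bond, C1-C9 drops to a single bond, and C3-C2 rises to a double bond. The reacting atoms make a ring of six at the transition state, and the path treated is the exo one, giving `CC1=C[C@H]2C[C@@H]1[C@@H](Cl)[C@@H]2C#N`.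

The forecaster reasoned that the methyl group would feed some electron density into the ring and should ease the addition slightly. It reasoned that the cyano group would pull electrons from the double bond and should help the approach of the ring. The chlorine was expected to contribute little electronically and to take back a small part of that help. For the reaction energy, the forecaster argued that trading two pi bonds for two sigma bonds should release much energy, and that the substituents would change this only slightly.

A convention comes before any energy: unless something else is named, an energy here is an electronic energy at ωB97M-V/def2-TZVP on geometries from B3LYP-D3(BJ)/def2-SVP in the gas phase, and a barrier is counted from the separated molecules. For this saddle point the calculation gives a 14.5 kcal/mol barrier in electronic energy above the separated molecules at ωB97M-V/def2-TZVP//B3LYP-D3(BJ)/def2-SVP in the gas phase. The blind forecast of 17.0 kcal/mol for the barrier in electronic energy above the separated molecules at ωB97M-V/def2-TZVP//B3LYP-D3(BJ)/def2-SVP in the gas phase came out 2.5 kcal/mol too high. The product side lies at a -34.2 kcal/mol reaction energy in electronic energy between the separate, relaxed molecules of the two sides at ωB97M-V/def2-TZVP//B3LYP-D3(BJ)/def2-SVP in the gas phase. On the energy of reaction, the blind forecast of -28.0 kcal/mol for the reaction energy in electronic energy between the separate, relaxed molecules of the two sides at ωB97M-V/def2-TZVP//B3LYP-D3(BJ)/def2-SVP in the gas phase came out 6.2 kcal/mol too high.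

Now the kind of energy. With the vibrational ground level included one has a 16.3 kcal/mol barrier in electronic energy with zero-point energy above the separated molecules at ωB97M-V/def2-TZVP//B3LYP-D3(BJ)/def2-SVP in the gas phase. Thermal terms lead to a 15.6 kcal/mol barrier in enthalpy above the separated molecules at ωB97M-V/def2-TZVP//B3LYP-D3(BJ)/def2-SVP in the gas phase. The free energy of activation is the difference in free energy between the transition state and the starting molecules, the quantity that enters a rate expression. In its plain form it is a 29.1 kcal/mol barrier in free energy (harmonic, 1 atm) above the separated molecules at ωB97M-V/def2-TZVP//B3LYP-D3(BJ)/def2-SVP in the gas phase. Treating the low modes differently yields a 29.7 kcal/mol barrier in free energy (low modes after Grimme, 1 atm) above the separated molecules at ωB97M-V/def2-TZVP//B3LYP-D3(BJ)/def2-SVP in the gas phase. Changing the standard state as well leaves a 27.8 kcal/mol barrier in free energy (low modes after Grimme, 1 M) above the separated molecules at ωB97M-V/def2-TZVP//B3LYP-D3(BJ)/def2-SVP in the gas phase.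

Finally the level of theory, on unchanged geometries: the barrier in electronic energy above the separated molecules in the gas phase, always with the saddle point and the minima on both sides as optimised at B3LYP-D3(BJ)/def2-SVP, comes to 8.8 kcal/mol at B3LYP-D3(BJ)/def2-SVP, 8.2 kcal/mol at B3LYP-D3(BJ)/6-31G(d), 14.3 kcal/mol at ωB97X-D/6-311+G(d,p) and 14.5 kcal/mol at ωB97M-V/def2-TZVP. Against the geometry's own level, in electronic energy in the gas phase, the change from B3LYP-D3(BJ)/def2-SVP to B3LYP-D3(BJ)/6-31G(d)//B3LYP-D3(BJ)/def2-SVP moves the barrier, counted from the separated molecules, by 0.6 kcal/mol, which counts as about the same. Likewise, in electronic energy in the gas phase, the change from B3LYP-D3(BJ)/def2-SVP to ωB97X-D/6-311+G(d,p)//B3LYP-D3(BJ)/def2-SVP raises the barrier, counted from the separated molecules, by 5.4 kcal/mol.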